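`[CH3:4][c:2]1c(Br)c[s:6][c:3]1-[c:8]1[n:7]([CH3:1])nc(-c2c(cccc2F)Cl)[n:5]1`

We begin at the bond C3-C8, which joins a thiophene ring to a triazole ring, both of them five-membered. A bromine sits on the thiophene carbon beside C2, and a chlorofluorophenyl ring hangs from the other carbon of the triazole. Here is the whole molecule on our board: `[CH3:4][c:2]1c(Br)c[s:6][c:3]1-[c:8]1[n:7]([CH3:1])nc(-c2c(cccc2F)Cl)[n:5]1` We now watch the atoms on either side of that bond as the rings turn. The step is the passage of two joined aromatic rings through a common plane. Of the four atoms beside the axis, S6 is bare, C2 bears a methyl group, N5 is bare and N7 bears a methyl group. OrbMol v2 (a neural network potential) supplied both energies and geometries. In the flat form C2 lines up with N5, and S6 with N7.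

The forecaster began from the pair of five-membered rings, reasoning that their outward-splayed bonds left more room between neighbouring substituents than six-membered rings would. In this flat form each methyl group met the less obstructive partner, the C2 methyl beside the lone pair of N5, where a weak attraction to its hydrogens seemed possible, and the N7 methyl beside S6, while the opposite flat form forced the methyl groups together and looked far higher, which made this the easy route. The forecaster took contact between the N7 methyl and sulfur as the main cost, with a smaller squeeze between the C2 methyl and N5, and judged that conjugation between the electron-rich thiophene and the triazole partly offset it, leaving the ring planes only moderately twisted. Passing through the plane seemed to regain conjugation while paying the sulfur-methyl repulsion, and since the two nearly cancelled, the barrier was forecast as small. The bromine beside the C2 methyl was thought to buttress it slightly toward N5, adding a little strain. The distant chlorofluorophenyl ring, turned on its own axis, was expected to hardly matter beyond making the triazole slightly electron-poor.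

We leave that forecast on the board and turn to the calculated path. How far apart do the ring planes stand along the way? In the first minimum the twist about C3-C8 is about 50°, at the transition state 3°, in the second minimum about 50°. The dihedral angle C2-C3-C8-N7 measures 178° in the transition structure. C3-C8 stays at 1.46 Å throughout. The guess for the twist at the start, 36°, lay about 14° too narrow. The potential stands in for ωB97M-V in def2-TZVPD. Which atoms meet as the rings pass each other? On the edge where C2 faces N5, the closest contact at the saddle point is H4···N5 at 2.64 Å. Where S6 passes N7, the nearest approach is S6···H1 at 2.84 Å. The angle S6-C3-C8 reads 123° in the transition state, against 121° in the first minimum and 121° in the second minimum. Now we take up the energy. Numbers mean gas-phase electronic energy, measured from the starting form, except where stated. The profile gives a climb of 1.5 kcal/mol in electronic energy to the saddle point and a free energy barrier of 2.8 kcal/mol at 298 K (Grimme's treatment of low modes). The path began from a single starting conformer. The forecast of 1.2 kcal/mol for the barrier in electronic energy proved 0.3 kcal/mol too low. How do the two end points compare? End minus start is 0.4 kcal/mol in electronic energy, too little to call one the lower. In free energy at 298 K, end minus start is 0.0 kcal/mol. We finish by marking the limit of our drawing. Only this passage was computed, not the one that brings C2 past N7.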